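The part that moves is a single bond from ring to ring, and you asked how the barriers for turning that bond rank across these molecules. The geometries and energies come from OrbMol v2, a neural network potential. Take the drawings in turn, reading outward from the bond each time. In each the step is a turn about the bond that joins two aromatic rings, by way of the flat form.

The first is compound P: `c1cnc2cc[cH:5][c:3](-[c:6]3[n:2]n(C(C)(C)C)c4[c:7]3c(N)ncn4)[c:4]2[cH:1]1`. Bond C3-C6 joins the benzo ring of a quinoline to the pyrazole ring of a pyrazolopyrimidine, which carries a tert-butyl group on a ring nitrogen and an amino group on its pyrimidine ring. Of the four atoms beside the axis of compound P, C5 bears a hydrogen, C4 belongs to a fused ring, N2 is bare and C7 belongs to a fused ring. In the flat form of compound P C4 lines up with N2, and C5 with C7.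

The second is compound Q: `[c:9]12c(ccc[cH:14]2)n[cH:12][n:8]1-[c:10]1[n:13]cnc2[c:11]1cc(c(OC)c2)OC`. Bond N8-C10 joins the ring nitrogen N8 of a benzimidazole to a quinazoline with a pair of methoxy groups on its benzo ring. Next to the axis of compound Q, C12 bears a hydrogen, C9 belongs to a fused ring, N13 is bare and C11 belongs to a fused ring. At the top C9 of compound Q faces N13 and C12 faces C11.

The third is compound R: `c1cc[c:19]2c(n([cH:15][c:21]2-[c:17]2[c:22]3n(c(=O)c[c:18]2COc2cccc4ccccc24)[C@@H]([C@@H](OC)[S:16]3)C(O)=O)C)c1`. Bond C17-C21 joins an indole, with a methyl group on its nitrogen, to a pyridone ring. That pyridone is fused to a sulfur ring holding S16, a methoxy group and a carboxylic acid, and a naphthyl ether hangs from it. Next to the axis of compound R, C19 belongs to a fused ring, C15 bears a hydrogen, C22 belongs to a fused ring and C18 bears a methylene carbon. In the flat form of compound R C22 lines up with C15, and C18 with C19.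

Now for the energies. The zero is the starting minimum, with gas-phase electronic energy. We begin with a climb of 11.9 kcal/mol to the saddle point for compound P. The angle between the two ring planes of compound P goes from about 50° at the outset to 16° at the top and to about 55° at the finish. Where C4 of compound P passes N2, the nearest approach is H1···N2 at 2.13 Å. The end of compound P lies at 0.0 kcal/mol against the start, which counts as level. The potential imitates ωB97M-V with def2-TZVPD. The second computation returns a saddle point 6.3 kcal/mol above the start for compound Q. The angle between the two ring planes of compound Q goes from about 40° at the outset to 0° at the top and to about 40° at the finish. At the top, where C9 of compound Q meets N13, H14···N13 is down to 2.29 Å. The end of compound Q lies at 0.1 kcal/mol against the start, which counts as level. Each molecule has a single located saddle point here, and more may exist. The third computation shows a barrier of 21.6 kcal/mol for compound R. One starting conformer of each molecule was followed. The twist about C17-C21 of compound R reads 13° at the top, against about 65° at the outset and about 85° at the finish. Where C22 of compound R passes C15, S16···H15 closes to 2.40 Å at the top. The end minus the start of compound R comes to 0.1 kcal/mol, and the two count as level.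

Set the barriers side by side and your answer is in front of you. From the lowest barrier to the highest the order is compound Q, compound P, compound R. Read that ordering with the drawings beside it. These are different molecules, so a gap in barrier need not come from the axis alone.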